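Which bonds have to be made and which broken is read from the reaction as drawn: `COC(=O)[C:3]1=[CH:5][C@@H:1]2[C@@H](c3ccco3)C[C@H:4]1[O:6][C:7]2=O>>COC(=O)[C:3]1=[CH:4]C[C@H](c2ccco2)[CH:1]=[CH:5]1.O=[C:7]=[O:6]`. As drawn, from left to right, this step is a retro-Diels-Alder loss of carbon dioxide from the bicyclic adduct of a 2-pyrone and an alkene. C1-C7 and C4-O6 are the two bonds that break. Between atoms that stand unbonded in the reactant, the product side holds no new bond. The reactant `COC(=O)[C:3]1=[CH:5][C@H:1]2[C:7](=O)[O:6][C@@H:4]1C[C@@H]2c1ccco1` holds a six-membered carbocycle bridged by a lactone. Its ring runs from C3 through C5 and C1 to a methine carbon bearing a furan ring, then through a methylene carbon to C4, which closes back on C3. C5-C3 is the double bond of that ring, C5 has one hydrogen, and C3 carries the methyl ester group. C1 and C4 are the bridgeheads, each with one hydrogen: C1 holds the carbonyl carbon C7, C4 holds the ring oxygen O6, and the single bond O6-C7 completes the lactone bridge. Both bridgeheads are drawn as stereocentres. On the product side, `COC(=O)[C:3]1=[CH:4]C[C@H](c2ccco2)[CH:1]=[CH:5]1` is a cyclohexadiene and `O=[C:7]=[O:6]` is carbon dioxide, built from C7, O6 and the carbonyl oxygen of the lactone. In the cyclohexadiene, C1-C5 rises to a double bond, C3-C4 rises to a double bond, and C5-C3 drops to a single bond between them. In carbon dioxide, O6-C7 rises to a double bond. C1 and C4 are alkene carbons on this side and stereocentres no longer. Reaction energies are differences between the separate, relaxed molecules of the two sides; all energies are electronic energies in the gas phase; both levels are run on one set of geometries, from B3LYP-D3(BJ)/def2-SVP. The reaction energy of this step is -3.1 kcal/mol at B3LYP-D3(BJ)/def2-SVP, -2.7 kcal/mol at ωB97M-V/def2-TZVP; the shift is +0.4 kcal/mol. Among the 384 steps counted for this class, the median shift is +1.5 kcal/mol, with eight of ten between +0.7 kcal/mol and +2.7 kcal/mol; among those counted, this step lies under that span. On a further step of the class, add 1.5 kcal/mol to its reaction energy at B3LYP-D3(BJ)/def2-SVP to estimate the one at ωB97M-V/def2-TZVP, give or take 1.2 kcal/mol, as far as that span reaches from the median; what the margin covers is the shift's spread among the counted steps, not the error of either level. This step by the rule: -3.1 kcal/mol plus 1.5 kcal/mol comes to -1.6 kcal/mol, against -2.7 kcal/mol at ωB97M-V/def2-TZVP, 1.1 kcal/mol away, inside the margin; a step beyond the span's end nearer the median can still lie inside the margin, which is the span's longer side.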